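The drawing `C/C=[C:7](/N)[C:5](C)(O)[C-:1]=[NH2+:6]>>C/C=[C:7](N)\[C:1]([NH2:6])=[C:5](/C)O` puts a hydroxyl group and a methyl group on C5, and C7 next to it carries an amino group and a double bond to a carbon with a methyl group. Sorted by what happens to the bonds, this step stands with steps that start from one molecule, from a public data set, recomputed alike, in which likewise a carbon-carbon bond forms, a carbon-carbon bond breaks, a carbon-carbon single bond becomes a double bond and a carbon-nitrogen double bond becomes a single bond. The class takes in which changing bonds share an atom and leaves out all else in a structure; in size the members go up to 10 non-hydrogen atoms. The reactant is one open-chain molecule. C5 is a saturated carbon with four bonds to heavy atoms: the hydroxyl oxygen, the methyl carbon, C7 and C1. C1 has a formal negative charge, holds no hydrogen and is doubly bonded to N6, which bears two hydrogens and a formal positive charge. These two charges sit on neighbouring atoms and leave the molecule neutral overall. C5-C7 breaks and C1-C7 forms, which carries C7, with its amino group and its alkene, from C5 over to C1. At the saddle point C1, C5 and C7 form a three-membered ring, and N6 lies outside it. C1-N6 drops to a single bond and C1-C5 rises to a double bond. In the product C1 bears an amino group, C7 and a double bond to C5, while C5 bears the hydroxyl and methyl groups on that new double bond. Its two carbon-carbon double bonds are joined through the new C1-C7 bond, and neither formal charge remains. Both barriers are electronic energies in the gas phase, counted from the minimum at the reactant end of the path, on geometries from B3LYP-D3(BJ)/def2-SVP. This step's barrier reads 26.4 kcal/mol at B3LYP/def2-SVP and 26.8 kcal/mol at B3LYP-D3(BJ)/def2-SVP, a move by +0.4 kcal/mol. Eight of ten of the 137 steps of its class computed alike show a move between -0.4 kcal/mol and +0.6 kcal/mol, with a median of +0.2 kcal/mol: this step lies inside that span. In the median the class hardly moves, by +0.2 kcal/mol: what matters is the allowance; the barrier at B3LYP-D3(BJ)/def2-SVP of a next step computed alike is estimated by its barrier at B3LYP/def2-SVP with the class's median added, give or take 0.6 kcal/mol: of the steps counted, eight of ten or more bear that out. 0.4 kcal/mol is this step's miss with nothing added, 0.2 kcal/mol its miss with the median added (26.4 kcal/mol gives 26.6 kcal/mol, against 26.8 kcal/mol at B3LYP-D3(BJ)/def2-SVP); the second is within the allowance. This step is one of the 137 steps counted.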